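`COc1cn(C)[c:6]([N:7]=[N+:2]=[N-:1])[n:9]1`

Azide group on C6, ring nitrogen N9 right beside it, as drawn: `COc1cn(C)[c:6]([N:7]=[N+:2]=[N-:1])[n:9]1>>COc1cn(C)[c:6]2[n:7][n:2][n:1][n:9]12`. The step drawn here, read from left to right, is an azide-tetrazole ring closure.

The reactant is an imidazole, a five-membered ring of two nitrogens and three carbons. C6 stands between N9 and the ring nitrogen that carries a methyl group. N9 has two ring neighbours, C6 and the ring carbon bearing the methoxy group, and no substituent of its own. The azide group is a chain of three nitrogens joined to C6 through N7: N7 is doubly bonded to N2, N2 carries the formal plus charge and is doubly bonded to N1, and the terminal N1 carries the formal minus charge. The new bond is N9-N1, joining the end of the chain to the ring nitrogen. It closes a second five-membered ring of C6, N7, N2, N1 and N9, the tetrazole, which shares C6 and N9 with the imidazole. C6-N7 gains double-bond character. The product is drawn with no formal charges, and N9 in it is bonded to three ring atoms.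

As its zero a barrier has the reactant at its lowest located minimum; the barriers told here are electronic energies, all at B3LYP-D3(BJ)/def2-SVP; the geometries are those optimised in the gas phase, and a solvent model enters by single-point energies on them. The barrier of this step is 27.6 kcal/mol in the gas phase, 26.8 kcal/mol in a conductor-like polarizable continuum model of acetonitrile, a shift of -0.8 kcal/mol with the change of medium. Across the 414 steps counted in this class, the same change of medium shifts the barrier by -1.2 kcal/mol in the median, and by -1.8 kcal/mol to -0.5 kcal/mol in eight of ten; this step belongs to those counted and lies within that span. For a further step that belongs to this class, the barrier in the conductor-like model of acetonitrile is estimated as the one in the gas phase less 1.2 kcal/mol, plus or minus 0.7 kcal/mol, the span's greatest distance from the median; the margin takes up the spread of the shift: how near a continuum model comes to a real solvent is another matter; with 0.7 kcal/mol of margin on 1.2 kcal/mol, eight cases of ten share the sign of the shift, while its size runs from -1.8 kcal/mol to -0.5 kcal/mol. Taking this step as the case, 27.6 kcal/mol less 1.2 kcal/mol is 26.4 kcal/mol; computed in the conductor-like model of acetonitrile, the barrier is 26.8 kcal/mol; the two lie 0.4 kcal/mol apart, inside the margin; without the 1.2 kcal/mol of the rule the gap is 0.8 kcal/mol.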